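What does this amine oxide do, atom by atom, as it rearranges?

Here is the step as drawn, with the reactant on the left and the product on the right: `CC(C)(C)[C:6](=[CH2:4])[CH2:8][N+:9](C)(C)[O-:7]>>CC(C)(C)[C:6]([CH2:4][O:7][N:9](C)C)=[CH2:8]`.

As drawn, from left to right, this step is a [2,3]-Meisenheimer rearrangement of an allylic amine oxide.

Look at what sits on the reacting atoms. N9 carries two methyl groups, the formal positive charge and O7, and O7 carries the formal negative charge. The fourth group on N9 is the methylene carbon C8, which is joined to C6. C6 bears a tert-butyl group and a double bond to the methylene end C4. The five atoms O7, N9, C8, C6 and C4 form a chain whose ends, O7 and C4, are unbonded in the reactant.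

Now the changes. The new C4-O7 bond forms between those two ends, and the C8-N9 bond breaks. C4-C6 drops to a single bond, and C6-C8 rises to a double bond. The product carries no formal charges. Its O7 is bonded to C4 and to N9, and C8 is the methylene end of the new double bond.

A solvent model enters by single points alone, on the geometries optimised in the gas phase; each barrier stands above the reactant at its lowest located minimum; every barrier here is an electronic energy at B3LYP-D3(BJ)/def2-SVP. For this step the calculation gives a barrier of 18.1 kcal/mol in a conductor-like polarizable continuum model of acetonitrile and of 17.4 kcal/mol in the SMD (solvation model based on density) continuum model of acetonitrile: the change of model shifts the barrier by -0.7 kcal/mol. Looking at all 43 counted steps of this class, the median shift of the barrier is -1.0 kcal/mol; eight of ten lie between -1.5 kcal/mol and -0.8 kcal/mol; this step belongs to those counted and lies above that span. If a further step of this class is in question, to get the barrier in the SMD model of acetonitrile, take 1.0 kcal/mol off the one in the conductor-like model of acetonitrile; the margin that goes with the estimate is 0.5 kcal/mol, the span's greatest distance from the median; the margin takes up the spread of the shift: how near a continuum model comes to a real solvent is another matter. Worked through for this step, 18.1 kcal/mol less 1.0 kcal/mol equals 17.1 kcal/mol, and the calculation in the SMD model of acetonitrile has 17.4 kcal/mol; the two lie 0.3 kcal/mol apart, inside the margin; without the 1.0 kcal/mol of the rule the gap is 0.7 kcal/mol; a step past the span's end nearer the median may still be inside the margin, which goes by the longer side. On the same geometries the more reliable ωB97M-V/def2-TZVP puts this step's gas-phase barrier 9.6 kcal/mol higher than B3LYP-D3(BJ)/def2-SVP does.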